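How high is the barrier for `COC(=O)C[C:6]#[N+:2][S-:3].CNC(=O)[CH:1]=[CH2:5]>>CNC(=O)[C@H:1]1[C:6](CC(=O)OC)=[N:2][S:3][CH2:5]1`, and what does its transition state look like?

The forecaster thought of this pair as a transient, highly reactive dipole facing an alkene made electron-poor by its conjugated amide carbonyl. As drawn, from left to right, this step is a 1,3-dipolar cycloaddition of a nitrile sulfide to an alkene. Partner A is `COC(=O)C[C:6]#[N+:2][S-:3]`, which bears N2, S3 and C6, and partner B is `[CH2:5]=[CH:1]C(=O)NC`, which bears C1 and C5.

Now read the drawing with me. In partner A, C6 holds a triple bond to N2, S3 carries the formal negative charge and N2 the formal positive one, and a methylene links C6 to the methyl ester. In partner B, C1 bears the methylamide group and C5 is the unsubstituted methylene end. Two new bonds form, C6-C1 and S3-C5. The product as drawn holds a five-membered ring of three carbons, one nitrogen and one sulfur.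

Here is how the forecast went on from those structures. The forecaster reasoned that the filled orbital of partner A would meet the empty orbital of partner B. The ester-bearing methylene on C6 was thought to disturb the dipole only weakly, so the barrier should be low. The forecaster concluded that a low barrier and a strongly exothermic step should mean an early transition state with both new bonds still long. The forecaster assumed sulfur bonds to run long by nature, and it expected S3-C5 to stand out past C6-C1.

Let us take the questions in turn. In the calculation, the path runs in one stage. In this transition state, the amide carbonyl group is s-trans to the reacting C1-C5 double bond.

How far apart are the reacting atoms at that point? The optimised structure has a C6-C1 distance of 2.27 Å at the transition state, and the forecast of 2.25 Å for C6-C1 is 0.02 Å shorter than the calculated value and counts as a hit. At the other new bond stands an S3-C5 distance of 2.66 Å, and the forecast of 2.55 Å for S3-C5 is 0.11 Å shorter than the calculated value and counts as a hit. For scale, the calculation has a C6-C1 distance of 1.53 Å at the product end of the path and an S3-C5 distance of 1.86 Å.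

How far have the bonds come? Charges are IAO charges and bond orders are Wiberg bond orders in the IAO basis, at B3LYP-D3(BJ)/def2-SVP. The two new bonds show C6-C1 with a bond order of 0.26 at the transition state and S3-C5 with a bond order of 0.30. The multiple bonds of the partners appear as C6-N2 with a bond order of 2.21 and C1-C5 with a bond order of 1.60. On average the two forming bonds stand at 29% of their change in bond order, with a synchronicity of 0.94 at the transition state. S3-C5 and C6-C1 are about equally far along at the transition state. The blind forecast that the transition state would be early holds: this is an early transition state.

For the orbitals, the gap from the HOMO of partner B to the LUMO of partner A at B3LYP-D3(BJ)/def2-SVP, 6.3 eV, is larger than the gap from the HOMO of partner A to the LUMO of partner B at B3LYP-D3(BJ)/def2-SVP, 4.7 eV.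

Now the energies. What follows is electronic energy at ωB97M-V/def2-TZVP on geometries from B3LYP-D3(BJ)/def2-SVP in the gas phase wherever nothing else is named, with each barrier counted from the separated molecules. What does it cost to reach this geometry? The electronic distortion energy of partner A at B3LYP-D3(BJ)/def2-SVP in the gas phase, 16.3 kcal/mol, is larger than that of partner B, 6.4 kcal/mol. Set against that cost stands an electronic interaction energy of -28.0 kcal/mol between the two distorted partners at the transition state at B3LYP-D3(BJ)/def2-SVP in the gas phase. For the step as a whole, the calculation has a reaction energy in electronic energy between the separate, relaxed molecules of the two sides at ωB97M-V/def2-TZVP//B3LYP-D3(BJ)/def2-SVP in the gas phase that comes to -57.4 kcal/mol.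

That leaves the barrier you asked about. The climb from the complex comes to a barrier of 12.3 kcal/mol in electronic energy above the complex of the two partners at ωB97M-V/def2-TZVP//B3LYP-D3(BJ)/def2-SVP in the gas phase. Next comes a barrier of 3.2 kcal/mol in electronic energy above the separated molecules at ωB97X-D/def2-TZVP//B3LYP-D3(BJ)/def2-SVP in the gas phase. The answer to your question is a barrier of -0.1 kcal/mol in electronic energy above the separated molecules at ωB97M-V/def2-TZVP//B3LYP-D3(BJ)/def2-SVP in the gas phase, and the blind forecast of 10.0 kcal/mol for the barrier in electronic energy above the separated molecules at ωB97M-V/def2-TZVP//B3LYP-D3(BJ)/def2-SVP in the gas phase lies 10.1 kcal/mol over the calculated value.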